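In `c1c(cccc1)N(C(/C(=C/c1[c:1]c(c(O)c([N+](=O)[O-])c1)OC[CH:8]=[CH2:2])C#N)=O)c1ccccc1>>c1cccc(c1)N(c1ccccc1)C(/C(=C/c1[c:1]2c(OC[C@@H:8]2[CH2:2])c(O)c([N+]([O-])=O)c1)C#N)=O`, C1 is a ring carbon with an open valence. It stands between the ring carbon that bears the allyloxy chain and the ring carbon that bears the side chain with the cyano group and the diphenylamide group. C8 is the inner carbon of the allyl group, joined to the ether methylene and to the terminal C2.

As drawn, the step is an attack of an aryl radical on an allyl group that closes a five-membered ring.

Which bonds change? C8-C1 forms, and C2-C8 becomes single. The unpaired electron sits on C2 in the product.

How hard should that closure be? The forecaster reasoned that an aryl radical would be among the most reactive carbon radicals. The forecaster argued that additions of such radicals to alkenes between two molecules would have almost no barrier. The ring closure should add a small cost. Turning the allyl chain into position should add another. A low electronic barrier was therefore expected. The forecaster expected a carbon-carbon pi bond to give way to a much stronger single bond, with a large release of energy. That should make the transition state early. The forming bond should then stay long.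

How far apart are the two carbons at the transition state? The optimised structure shows C8-C1 at 2.31 Å in the transition structure. The forecast of 2.30 Å for C8-C1 lay 0.01 Å too short. For the alkene carbons the computation shows C2-C8 measuring 1.32 Å in the path's first minimum and C2-C8 at 1.35 Å at the saddle. The product shows C8-C1 at 1.53 Å at the product end of the path and C2-C8 at 1.49 Å at the end of the path.

How high is the step? The source of energies and coordinates is the neural network potential OrbMol v2. As for the height, gas-phase electronic energy is meant, measured from the minimum at the start of the path. The calculation puts the closure at a barrier of 4.0 kcal/mol. The blind guess of 5.0 kcal/mol for the barrier turned out 1.0 kcal/mol too high. The path was traced from one starting conformer.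

Where does the step land? Next comes a reaction energy of -29.7 kcal/mol, between the path's two minima. The potential approximates ωB97M-V in def2-TZVPD.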